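How near can someone come to this transition state with nothing but the drawn structures to go on?

Let us take it slowly, and begin with what the forecaster could see and what it could not. It had the two structures, the bonds that change, the level, the medium and the questions asked, and it had no number from the calculation. The reaction in front of it was this: `CC(=O)[N-:2][N+:9](C)=[CH2:6].C/[CH:1]=[CH:7]\[N+](=O)[O-]>>CC(=O)[N:2]1[N:9](C)[CH2:6][C@H:1](C)[C@@H:7]1[N+](=O)[O-]`.

The step drawn here, read from left to right, is a 1,3-dipolar cycloaddition of an azomethine imine to an alkene.

Partner A is `[CH2:6]=[N+:9](C)[N-:2]C(C)=O`, which bears N2, C6 and N9, and partner B is `C/[CH:1]=[CH:7]\[N+](=O)[O-]`, which bears C1 and C7. Read the drawing atom by atom. In partner A, N2 carries the acetyl group and a formal negative charge, N9 carries a methyl group and a formal positive charge, and N9 is doubly bonded to C6. In partner B, C1 carries a methyl group, C7 carries the nitro group, and C1 and C7 are doubly bonded. Two new bonds form, C6-C1 and N2-C7, while C6-N9 and C1-C7 each drop to a single bond. The product holds a five-membered ring.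

Here is how the forecaster reasoned. The forecaster reasoned, mistakenly, that the nitro group would drain electron density from C7 and leave C1 as the more electron-rich end of the alkene; in fact the nitro group makes C1 the electron-poor, electrophilic end. The forecaster thought that the acetyl group would withdraw density from N2 and, again mistakenly, that C6 would carry the largest coefficient of the occupied frontier orbital, which in an azomethine imine is largest on the end nitrogen, N2. It concluded that C6-C1 should be well advanced at the transition state. The forecaster expected N2-C7 to stay longer, since N2 would be deactivated by the acetyl group and C7 would have to accept a buildup of negative charge. The forecaster judged that strong donor-acceptor polarization would keep the barrier down, and it thought that the methyl group on C1 and the free-energy cost of bringing two molecules together would push the barrier up. It concluded that the transition state would be early, given the exothermic formation of two sigma bonds.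

Start with the geometry of the saddle point. The optimised structure has C6-C1 measuring 2.11 Å at the transition state. The forecast of 2.10 Å for C6-C1 is 0.01 Å shorter than the calculated value and counts as a hit. The other new bond comes next, and the same structure has N2-C7 measuring 2.40 Å. The forecast of 2.55 Å for N2-C7 is 0.15 Å longer than the calculated value and counts as a hit. The finished ring has C6-C1 measuring 1.54 Å at the product end of the path and N2-C7 measuring 1.42 Å.

How far have the bonds come? By bond order is meant the Wiberg bond order in the IAO basis, by charge the IAO charge, at B3LYP-D3(BJ)/def2-SVP. On that scale the saddle point has C6-C1 with a bond order of 0.40 at the transition state and N2-C7 with a bond order of 0.22. The two bonds drawn double in the partners stand at C6-N9 with a bond order of 1.36 and C1-C7 with a bond order of 1.47. C6-C1 has made 40% of its change in bond order, and N2-C7 has made 20% of its change in bond order. The two forming bonds have made 30% of their change in bond order on average. The saddle point carries a synchronicity of 0.65 at the transition state. Along the path the bonds change in one stage. As to the look of the transition state, the blind forecast that the transition state would be early holds: the transition state is early.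

The energies come last, and one convention covers them: here the level is ωB97M-V/def2-TZVP//B3LYP-D3(BJ)/def2-SVP in the gas phase, energies are told in free energy (harmonic, 1 M) and a barrier is measured from the complex of the two partners, save where something else is named. The step as drawn carries a -39.8 kcal/mol reaction energy at ωB97M-V/def2-TZVP//B3LYP-D3(BJ)/def2-SVP in the gas phase, in free energy (harmonic, 1 M), between the minima at the two ends of the path. The next question is what the partners pay to reach the saddle point. The 13.4 kcal/mol of electronic energy to distort partner A, the 9.7 kcal/mol of electronic energy to distort partner B and the electronic interaction energy of -20.6 kcal/mol between them add up to the barrier of 2.5 kcal/mol in electronic energy above the separated molecules at B3LYP-D3(BJ)/def2-SVP in the gas phase. The electronic distortion energy of partner B at B3LYP-D3(BJ)/def2-SVP in the gas phase, 9.7 kcal/mol, is smaller than that of partner A, 13.4 kcal/mol. For the step as a whole, the calculation arrives at a barrier of 15.2 kcal/mol at ωB97M-V/def2-TZVP//B3LYP-D3(BJ)/def2-SVP in the gas phase, in free energy (harmonic, 1 M), above the complex of the two partners. The blind forecast of 18.0 kcal/mol for the barrier in free energy (harmonic, 1 M) above the complex of the two partners at ωB97M-V/def2-TZVP//B3LYP-D3(BJ)/def2-SVP in the gas phase lies 2.8 kcal/mol over the calculated value.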